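`CO[C:5]1=[CH:2][C@@H:11]2[C:9](=O)[O:10][C@H:8]1[C:4](C)=[CH:6]2`

The carbonyl carbon C9 sits on C11, and the ring oxygen O10 sits on C8. The methoxy group stands on C5 and the methyl group on C4, and both of these atoms are neighbours of C8. C5 is double-bonded to C2, C4 is double-bonded to C6, and C2 and C6 are both joined to C11. The step as drawn is `CO[C:5]1=[CH:2][C@@H:11]2[C:9](=O)[O:10][C@H:8]1[C:4](C)=[CH:6]2>>CO[c:5]1[cH:2][cH:11][cH:6][c:4](C)[cH:8]1.O=[C:9]=[O:10]`.

The step drawn here, read from left to right, is a retro-Diels-Alder loss of carbon dioxide from the bicyclic adduct of a 2-pyrone and an alkyne.

Two bonds break, C11-C9 and C8-O10. Carbon dioxide leaves, and the six carbons C5, C2, C11, C6, C4 and C8 remain as a ring bearing the methoxy and methyl groups.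

The forecaster reasoned that C8-O10 would change before C11-C9. The forecaster judged C8-O10 to be the weaker and more polar of the two bonds. The forecaster mistakenly held that positive character at C8 would spread over C5 and C2 and would draw on the lone pair of the methoxy oxygen, while C11-C9 would have no such help; in fact, conjugation spreads a charge at C8 to C2 and C6, not to C5 or its methoxy group. Both bonds should still go in a single stage, since gaining the product ring would pull the second bond apart at once. The forecaster expected an early transition state because the step should release so much energy. The forecaster reasoned that moderate heating should be enough and, from the mistaken premise about the lone pair, that the methoxy group should lower the cost of the first cleavage.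

Follow the path from the reactant end. What follows is electronic energy at B3LYP-D3(BJ)/def2-SVP in the gas phase wherever nothing else is named, with each barrier counted from the minimum at the reactant end of the path. By bond order is meant the Wiberg bond order in the IAO basis. Now the two bridge bonds, C11-C9 and C8-O10: 3% into the stretch of the path in which the bonds change, the electronic energy at B3LYP-D3(BJ)/def2-SVP in the gas phase stands at 5.6 kcal/mol above the minimum at the reactant end of the path; C11-C9 is 1.56 Å long (bond order 0.89), C8-O10 is 1.60 Å long (0.82).

Where does the transition state lie? The transition state lies at 36% of the stretch of the path in which the bonds change. The blind forecast that the transition state would be early holds: judged by how far the bond changes have come at the transition state, 39% on average (under 40% early, over 60% late), the transition state is early; the per cent of the stretch says where it lies on the way, which is another measure.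

Do C8-O10 and C11-C9 change together or one after the other? The blind forecast that C8-O10 would change before C11-C9 along the path holds: along the path C11-C9 lags behind C8-O10. C8-O10 is half changed at 35% of the stretch of the path in which the bonds change, and C11-C9 is half changed at 51% of that stretch.

How high is the climb? The calculation has a barrier in electronic energy above the minimum at the reactant end of the path at ωB97M-V/def2-TZVP//B3LYP-D3(BJ)/def2-SVP in the gas phase that comes to 22.3 kcal/mol, and beside it a barrier in electronic energy above the minimum at the reactant end of the path at B3LYP-D3(BJ)/def2-SVP in the gas phase that comes to 17.2 kcal/mol. The blind forecast of 30.0 kcal/mol for the barrier in electronic energy above the minimum at the reactant end of the path at B3LYP-D3(BJ)/def2-SVP in the gas phase lies 12.8 kcal/mol over the calculated value.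

On the shape of the path, the blind forecast that the path would run in one stage holds: the path runs in one stage.

Once more the bonds C11-C9 and C8-O10: 98% into the stretch of the path in which the bonds change, the electronic energy at B3LYP-D3(BJ)/def2-SVP in the gas phase stands at 23.5 kcal/mol below the minimum at the reactant end of the path; C11-C9 is 2.36 Å long (bond order 0.08), C8-O10 is 2.40 Å long (0.02). The point at 98% of that stretch is not the path's end: its energy stands 26.8 kcal/mol above the minimum at the product end of the path. The step has a -50.3 kcal/mol reaction energy in electronic energy between the minima at the two ends of the path at B3LYP-D3(BJ)/def2-SVP in the gas phase.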